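`Cl[C:8]#[N+:9][N-:6]c1ccccc1.C[CH:7]=[CH2:3]>>C[C@H:7]1[C:8](Cl)=[N:9][N:6](c2ccccc2)[CH2:3]1`

`Cl[C:8]#[N+:9][N-:6]c1ccccc1.CO[CH:7]=[CH2:3]>>CO[C@H:7]1[C:8](Cl)=[N:9][N:6](c2ccccc2)[CH2:3]1`

One class holds both reactions shown: taken from left to right as drawn, either one is a 1,3-dipolar cycloaddition of a nitrile imine to an alkene.

One change separates the two drawings: the methyl member has a methyl group where the methoxy member has a methoxy group, bonded through its oxygen. Left-hand side, each member: two molecules, the nitrile imine `Cl[C:8]#[N+:9][N-:6]c1ccccc1`, shared by both, and an alkene, `[CH2:3]=[CH:7]C` for the methyl member and `[CH2:3]=[CH:7]OC` for the methoxy member. In the nitrile imine, C8 carries the chlorine and is triply bonded to N9, which has the positive formal charge; N6, with the negative one, carries the phenyl ring. In the alkene, C7 and C3 share the double bond, and C3 is the methylene end. Right-hand side: one molecule, `C[C@@H:7]1[CH2:3][N:6](c2ccccc2)[N:9]=[C:8]1Cl` for the methyl member and `CO[C@@H:7]1[CH2:3][N:6](c2ccccc2)[N:9]=[C:8]1Cl` for the methoxy member, with a ring of five atoms running C7, C8, N9, N6, C3. Two bonds are new there in both members, C8-C7 and N6-C3. C7-C3 drops to a single bond. C8 and N9 are doubly bonded on the right, and the formal charges are gone. No bond is lost outright. The changed group sits directly on C7 on both sides, an atom whose bonds change: an alkene carbon on the left, a ring carbon bonded to C8 and C3 on the right.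

Which member has the lower, that is the more negative, reaction energy is said only for differences above 1.0 kcal/mol; one definition serves both members: right-hand side less left-hand side, taken between the separate, relaxed molecules of the two sides; neither the kind of energy nor the medium changes: each number is an electronic reaction energy in the gas phase; reactants and products keep the structures optimised at B3LYP-D3(BJ)/def2-SVP, at whichever level their energy is computed.

Taken at B3LYP/def2-SVP, the reaction energy is -63.9 kcal/mol in the methyl member's case and -57.3 kcal/mol in the methoxy member's: a difference of 6.6 kcal/mol, and the methyl member lies lower.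

The methyl member has a reaction energy of -71.2 kcal/mol at B3LYP-D3(BJ)/def2-SVP, the methoxy member one of -65.3 kcal/mol, so that the methyl member lies 5.9 kcal/mol lower.

Run the methoxy member's reaction forwards and the methyl member's backwards, on paper: the energy of that exchange is the methoxy member's reaction energy less the methyl member's.

On going from B3LYP/def2-SVP to B3LYP-D3(BJ)/def2-SVP the reaction energy of the methyl member shifts by -7.3 kcal/mol, the one of the methoxy member by -8.0 kcal/mol; the difference between the two changes by 0.7 kcal/mol, from +6.6 kcal/mol to +5.9 kcal/mol.

The count for this class covers 149 pairs built from 178 reactions: the median shift of a reaction energy is 7.2 kcal/mol in size, the median change of a difference 0.6 kcal/mol; eight in ten differences change by 1.2 kcal/mol or less; for the 101 pairs that can be ranked at B3LYP/def2-SVP, the ranking at B3LYP-D3(BJ)/def2-SVP is the same in 89, reversed in 2 and too close to call in 10; this pair is part of that count.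

For one more pair from the class, the difference at B3LYP/def2-SVP serves as the estimate at B3LYP-D3(BJ)/def2-SVP, to within 1.2 kcal/mol eight times out of ten; of the 101 ranked pairs the ranking survives in 89; single reaction energies are shifted at least twice as much, 7.2 kcal/mol against 0.6 kcal/mol in the median; what is measured is the change of level, not the error of either level.

Held against that rule, this pair's difference changes by 0.7 kcal/mol, within the rule's 1.2 kcal/mol; at B3LYP/def2-SVP as at B3LYP-D3(BJ)/def2-SVP, the lower reaction energy belongs to the methyl member.

How often such an estimate holds was counted on some computed cases of the class; for further cases it may hold less often.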